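Which bonds have to be made and broken in `CC(=O)O[C:6]1=[CH:10][C@H:3]2[CH2:5][CH2:7][C@@H:4]1[C:1](C#N)=[C:11]2C#N>>CC(=O)O[c:6]1[cH:10][cH:3][c:11](C#N)[c:1](C#N)[cH:4]1.[CH2:5]=[CH2:7]`? As drawn, from left to right, this step is a retro-Diels-Alder loss of an alkene from a bicyclooctadiene to an arene. Two bonds break, C3-C5 and C4-C7, and you will find no bond between atoms that were apart in the reactant. Every other change lies among atoms already bonded to each other.

What is the reactant? Read the labelled structure and you have two bridgehead carbons, C3 and C4, each bearing one hydrogen, with three two-carbon bridges running between them. One bridge is C10 and C6, joined by a drawn double bond; C10 bears a hydrogen, and C6 bears the acetoxy group through its oxygen. The second bridge is C11 and C1, also joined by a drawn double bond, and each of these carbons bears a cyano group. The third bridge is C5 and C7, two methylene carbons joined by a single bond, with C5 attached to C3 and C7 attached to C4.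

Now count the rings. C3, C10, C6, C4, C1 and C11 make up a six-membered ring in the reactant, and the third bridge spans it from C3 to C4. What leaves? The third bridge, as a molecule of its own: C7-C5 rises to a double bond, and that pair of carbons is ethene. What stays? The six-membered ring, now an arene ring, whose six ring bonds are C3-C10, C3-C11, C6-C4, C4-C1, C10-C6 and C1-C11. On that ring, C3 and C4 each bear their one hydrogen, C6 the acetoxy group, and C1 and C11 their cyano groups.

The geometries come from B3LYP-D3(BJ)/def2-SVP; the barriers, electronic energies in the gas phase, count from the reactant at its lowest located minimum. Between B3LYP/def2-SVP and B3LYP-D3(BJ)/def2-SVP this step's barrier moves by -1.6 kcal/mol: from 32.5 kcal/mol to 30.9 kcal/mol. Eight of ten of the 111 steps of its class computed alike show a move between -1.5 kcal/mol and -0.8 kcal/mol, with a median of -1.1 kcal/mol: this step lies under the lower end of that span. Add the class's median to a barrier at B3LYP/def2-SVP: in eight of ten or more of these steps the sum lay within 0.4 kcal/mol of the barrier at B3LYP-D3(BJ)/def2-SVP; on a next step of the class allow for as much. For this step the sum did not come within the allowance: 31.4 kcal/mol, 0.5 kcal/mol from its barrier at B3LYP-D3(BJ)/def2-SVP; taken as it is, the barrier at B3LYP/def2-SVP misses that at B3LYP-D3(BJ)/def2-SVP by 1.6 kcal/mol; this step is itself among the 111 steps counted.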